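The forecaster reasoned from the charges drawn in `C[CH:6](C)[C:4](=[O:9])[N-:2][N+:5](C)(C)C>>C[CH:6](C)[N:2]=[C:4]=[O:9].C[N:5](C)C`. On the left, N2 bears a formal negative charge and is bonded to the acyl carbon C4, and N5 bears a formal positive charge and three methyl groups. C4 also holds O9 and the isopropyl carbon C6. On the right, C6 stands on N2, C4 is bonded to N2 and O9 in a cumulated unit, and N5 has left as a neutral amine with its three methyl groups. The step drawn here, read from left to right, is a Curtius-type rearrangement of an N-acyl aminimide, the carbon group passing from the acyl carbon to nitrogen as the tertiary amine leaves. Three sigma bonds change in the drawing: C6-N2 forms, C6-C4 breaks and N2-N5 breaks. C4-N2 rises to a double bond.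

The forecaster argued that a neutral amine and a neutral heteroallene should come out of a charge-separated species, so the step should give off energy. It reasoned that a barrier should remain all the same because the C6-C4 sigma bond would have to break. A secondary alkyl group would also have to pass through a three-centre bridging arrangement. The forecaster judged isopropyl a reasonably good migrator that should ease the climb somewhat. The forecaster concluded that these points should fix one figure for the barrier. The forecaster expected C6-C4 at the transition state to be stretched beyond a normal single bond and still to be short of broken. It expected N2-N5 to lengthen considerably so that the lone pair on N2 could develop double-bond character toward C4. The forecaster guessed a figure for each of these two lengths. The forecaster reasoned that both breaking bonds should be partly advanced and that the new C6-N2 bond should be only partly formed. With an energy-releasing step that would still have a barrier, the transition state was expected to be central between reactant and products.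

Turning to the calculation, the path has a single stage. The saddle point has a single imaginary frequency of 513i cm-1. In that motion, C6-N2 makes up 18% of the stretching of the three forming and breaking bonds in the imaginary mode, C6-C4 makes up 34% of the stretching of the three forming and breaking bonds in the imaginary mode and N2-N5 makes up 47% of the stretching of the three forming and breaking bonds in the imaginary mode. The carbon-carbon bond opens with C6-C4 at 1.53 Å at the reactant end of the path and comes to C6-C4 at 1.81 Å at the transition state. The forecast of 2.00 Å for C6-C4 is 0.19 Å longer than the calculated value. For the bond to the leaving amine, the optimised structures have N2-N5 at 1.47 Å at the reactant end of the path and then N2-N5 at 2.23 Å at the transition state. The forecast of 1.95 Å for N2-N5 is 0.28 Å shorter than the calculated value. The new bond runs from C6-N2 at 2.07 Å to C6-N2 at 1.45 Å at the product end of the path.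

Next comes the energy of the step. Energies are given in electronic energy at ωB97M-V/def2-TZVP//B3LYP-D3(BJ)/def2-SVP in the gas phase, unless something else is named, and a barrier is counted from the reactant at its lowest located minimum. The overall balance of the step is a -16.6 kcal/mol reaction energy in electronic energy between the separate, relaxed molecules of the two sides at ωB97M-V/def2-TZVP//B3LYP-D3(BJ)/def2-SVP in the gas phase. The climb to the saddle point comes out as a barrier of 35.3 kcal/mol in electronic energy above the reactant at its lowest located minimum at ωB97M-V/def2-TZVP//B3LYP-D3(BJ)/def2-SVP in the gas phase. The blind forecast of 32.0 kcal/mol for the barrier in electronic energy above the reactant at its lowest located minimum at ωB97M-V/def2-TZVP//B3LYP-D3(BJ)/def2-SVP in the gas phase lies 3.3 kcal/mol under the calculated value.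

How far the bonds have come is a question of electrons. Here the charges are IAO charges and the bond orders are of Wiberg's kind, in the IAO basis, at B3LYP-D3(BJ)/def2-SVP. N5 carries 0.17 e on N5 at the reactant end of the path and then -0.12 e on N5 at the transition state. N2 carries -0.47 e on N2 at the reactant end of the path and then -0.33 e on N2 at the transition state. The saddle point carries a C6-N2 bond order of 0.30, a C6-C4 bond order of 0.48 and an N2-N5 bond order of 0.23. Beside these stand a C4-N2 bond order of 1.77 and a C4-O9 bond order of 1.66. Counted as progress, C6-N2 has made 30% of its change in bond order, C6-C4 has made 49% of its change in bond order and N2-N5 has made 76% of its change in bond order. The three forming and breaking bonds have made 52% of their change in bond order on average, with a synchronicity of 0.77 at the transition state. Along the path C6-N2 lags behind N2-N5, and along the path C6-C4 lags behind N2-N5. The blind forecast that the transition state would be central holds: the transition state is central.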